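`[H]/[N:6]=[C:4](/O)[CH2:5][CH:2]=O`

The question is which bonds change in the step drawn here, and what margin belongs on the barrier of a further step of its class. As drawn, C4 carries a hydroxyl group and a double bond to N6, N6 bears one hydrogen, and C5, a methylene group, joins C4 to C2, the carbon of an aldehyde group: `[H]/[N:6]=[C:4](/O)[CH2:5][CH:2]=O>>O=[CH:2][C@@:4]1(O)[NH:6][CH2:5]1`. The bonds that change in this step: a carbon-carbon bond forms, a carbon-nitrogen bond forms, a carbon-carbon bond breaks and a carbon-nitrogen double bond becomes a single bond; the members of its class, steps that start from one molecule, drawn from a public data set and recomputed here, share this pattern. Membership goes by the changing bonds and by which of them share an atom, not by what else the molecule bears; the largest member has 10 non-hydrogen atoms. The reactant is an open chain with no ring, N6 at one end and the aldehyde oxygen at the other. C5-C2 breaks, which takes the aldehyde group off C5. C4-C2 forms, which places that group on C4. C5-N6 forms, and C4-N6 drops to a single bond. At the saddle point the reacting atoms C2, C4, C5 and N6 form a ring of four atoms. The product holds a new ring of three atoms, made up of C4, C5 and N6. In it C4 now bears the hydroxyl group and the aldehyde group as well, which gives it four different neighbours, and it is drawn as one stereoisomer. N6 now bears two single bonds to carbon beside its hydrogen. The two barriers are taken from the minimum at the reactant end of the path; one level serves throughout, B3LYP-D3(BJ)/def2-SVP in the gas phase, for geometries and harmonic frequencies too; in this class one molecule passes through the saddle point. The energy that vibrations keep at absolute zero, the zero-point energy, differs between starting point and saddle point: that difference is added to the electronic barrier. A correction of -2.3 kcal/mol leads from this step's barrier of 97.3 kcal/mol in electronic energy to 95.0 kcal/mol with zero-point energy. The class is counted over 99 steps: their median correction is -2.4 kcal/mol, and four in five of them fall between -3.3 kcal/mol and -1.5 kcal/mol; the step told here lies inside that range. On a further step of the class take 2.4 kcal/mol off the electronic barrier and keep a margin of 0.9 kcal/mol: that held in at least four of five counted steps. Here: 94.9 kcal/mol with the median correction, 95.0 kcal/mol by the calculation: 0.1 kcal/mol apart, inside the margin.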